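How far along its path does the saddle point of the step `COC/[CH:1]=[CH:7]/[O:2][CH2:5]/[CH:9]=[CH:4]/C>>COC[C@H:1]([C@@H:4](C)[CH:9]=[CH2:5])[CH:7]=[O:2]` lie, and where does that place it among the steps of its class?

At the saddle point the reacting atoms form a ring of six, a chair, and this ring runs C1, C7, O2, C5, C9, C4 and back to C1. As drawn, from left to right, this step is a Claisen-type [3,3]-sigmatropic rearrangement of an allyl vinyl or allyl aryl ether, sulfide or amine.

The reactant is an open-chain ether. Its oxygen, O2, is bonded to C7 of the vinyl part, whose double bond joins C7 to C1. On its other side O2 is bonded to C5 of the allyl part, a methylene carbon joined to C9, whose double bond runs to C4. Both double bonds are drawn trans.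

Going from left to right, C1-C4 forms as the new carbon-carbon bond, and O2-C5 breaks. C7-O2 rises to a double bond, and C5-C9 rises to a double bond. C1-C7 drops to a single bond, and C9-C4 drops to a single bond. All six links of the ring at the saddle point are thus accounted for in the same step.

The reacting atoms bear the following groups. C1 carries the methoxymethyl group, a methylene linked through an oxygen to a methyl group, and one hydrogen. C7 carries one hydrogen beside O2. C5 is a methylene end with two hydrogens. C9 carries one hydrogen. C4 carries a methyl group and one hydrogen. Each of the two carbons that meet in C1-C4 therefore bears one group other than hydrogen, while C7, C5 and C9 bear hydrogens alone beyond their ring neighbours.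

The product is an open-chain aldehyde, with C7 as the aldehyde carbon and O2 as its oxygen. C1 and C4 are neighbouring stereocentres, each drawn with its configuration. C1 holds the methoxymethyl group, C7, C4 and one hydrogen. C4 holds the methyl group, C9, C1 and one hydrogen. C9 and C5 make up a vinyl group, with C5 as its methylene end.

At B3LYP-D3(BJ)/def2-SVP in the gas phase: electronic energies, counted from the minimum at the reactant end of the path; a bond's progress is the share made of its change in Wiberg bond order between the path's two ends. 25.3 kcal/mol is the barrier, -14.2 kcal/mol the reaction energy. At the saddle point C1-C4 measures 2.40 Å (bond order 0.31) and O2-C5 measures 2.02 Å (bond order 0.35). The 2,117 steps of its class, computed alike, have a median of 44% for how far the two forming and breaking bonds have come at the saddle point, and eight of ten lie between 37% and 54%; here it is 47% on the mean: this step lies inside that span. Of these steps the half with a reaction energy of -16.3 kcal/mol or under has its saddle points at a median of 41%, the other half at 46%: in this class the bonds have come less far at the saddle points of the more downhill steps; this step is of the less downhill half. Three classes, computed alike and ordered by their median reaction energies, each with that median and, behind it, the median of how far the bonds have come at its saddle points: 78 steps of the kind a Diels-Alder reaction with an alkyne as the dienophile: -54.9 kcal/mol, 29%; this step's own class, 2,117 steps: -16.3 kcal/mol, 44%; 143 steps of the kind a [2+2] cycloreversion of a beta-lactone to a ketene and a carbonyl compound: +25.4 kcal/mol, 62%. On a next step of this step's class allow for 10 points to either side of the class's median: eight of ten or more of its steps lie within that; less far the more downhill that next step is.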